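`C[S:9]Cc1ccc(Cl)cc1.C#C[CH2:8][Br:4]`

Let's look at the two molecules before anything moves. S9 carries a methyl group and a para-chlorobenzyl group, and C8 carries Br4 and an ethynyl group. On the board we write `C[S:9]Cc1ccc(Cl)cc1.C#C[CH2:8][Br:4]>>C#C[CH2:8][S@@+:9](C)Cc1ccc(Cl)cc1.[Br-:4]`. Reading the two sides, S9-C8 forms and C8-Br4 breaks in the same step, and on the right S9 carries three carbon groups and a positive charge, beside a free bromide. As drawn, from left to right, this step is a bimolecular alkylation of a sulfide by an alkyl halide to a sulfonium salt.

Before any number, let's follow a forecaster who saw only these structures. The forecaster reasoned that S9 would attack C8 from the back and push out Br4 in a single displacement. It thought that sulfur would attack carbon well. It reasoned that the alkyne would stabilise the saddle point by conjugation with C8. Bromide should also be a good leaving group. The forecaster concluded that the barrier should lie below that of a simple primary alkyl bromide. For the two sides, the forecaster pictured a sulfonium and a bromide that would be strongly stabilised by the polar medium. It assumed that the model would treat the ions as separate. It concluded that the products should lie below the reactants.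

Now we need a common footing: unless something else is named, an energy here is an electronic energy at ωB97M-V/def2-TZVP on geometries from B3LYP-D3(BJ)/ma-def2-SVP (with p functions on hydrogen) in a conductor-like polarizable continuum model of acetonitrile, and a barrier is counted from the separated molecules; the geometries were optimised in that medium too. The calculation finds a barrier of 17.1 kcal/mol in electronic energy above the separated molecules at ωB97M-V/def2-TZVP//B3LYP-D3(BJ)/ma-def2-SVP (with p functions on hydrogen) in a conductor-like polarizable continuum model of acetonitrile. For that climb, the blind forecast of 18.0 kcal/mol for the barrier in electronic energy above the separated molecules at ωB97M-V/def2-TZVP//B3LYP-D3(BJ)/ma-def2-SVP (with p functions on hydrogen) in a conductor-like polarizable continuum model of acetonitrile was 0.9 kcal/mol too high, which counts as a hit.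

Let's go from the bare electronic energy through the other kinds, one at a time. Taking in zero-point energy, we write down a barrier of 17.2 kcal/mol in electronic energy with zero-point energy above the separated molecules at ωB97M-V/def2-TZVP//B3LYP-D3(BJ)/ma-def2-SVP (with p functions on hydrogen) in a conductor-like polarizable continuum model of acetonitrile. Going from electronic energy to electronic energy with zero-point energy at B3LYP-D3(BJ)/ma-def2-SVP (with p functions on hydrogen) in a conductor-like polarizable continuum model of acetonitrile moves the barrier, counted from the separated molecules, by 0.1 kcal/mol, which counts as about the same. Enthalpy comes next, with a barrier of 17.5 kcal/mol in enthalpy above the separated molecules at ωB97M-V/def2-TZVP//B3LYP-D3(BJ)/ma-def2-SVP (with p functions on hydrogen) in a conductor-like polarizable continuum model of acetonitrile. Going from electronic energy to enthalpy at B3LYP-D3(BJ)/ma-def2-SVP (with p functions on hydrogen) in a conductor-like polarizable continuum model of acetonitrile moves the barrier, counted from the separated molecules, by 0.4 kcal/mol, which counts as about the same. Then we reach free energy, and the board gets a barrier of 28.3 kcal/mol in free energy (harmonic, 1 atm) above the separated molecules at ωB97M-V/def2-TZVP//B3LYP-D3(BJ)/ma-def2-SVP (with p functions on hydrogen) in a conductor-like polarizable continuum model of acetonitrile. Going from electronic energy to free energy (harmonic, 1 atm) at B3LYP-D3(BJ)/ma-def2-SVP (with p functions on hydrogen) in a conductor-like polarizable continuum model of acetonitrile raises the barrier, counted from the separated molecules, by 11.2 kcal/mol. Treating the low modes after Grimme, we write a barrier of 29.9 kcal/mol in free energy (low modes after Grimme, 1 atm) above the separated molecules at ωB97M-V/def2-TZVP//B3LYP-D3(BJ)/ma-def2-SVP (with p functions on hydrogen) in a conductor-like polarizable continuum model of acetonitrile.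

One more choice remains. The standard state of a free energy for dissolved molecules is the reference pressure or concentration at which each species is counted. Changing it on the harmonic free energy, we reach a barrier of 26.4 kcal/mol in free energy (harmonic, 1 M) above the separated molecules at ωB97M-V/def2-TZVP//B3LYP-D3(BJ)/ma-def2-SVP (with p functions on hydrogen) in a conductor-like polarizable continuum model of acetonitrile. The Grimme treatment on that same standard state brings a barrier of 28.0 kcal/mol in free energy (low modes after Grimme, 1 M) above the separated molecules at ωB97M-V/def2-TZVP//B3LYP-D3(BJ)/ma-def2-SVP (with p functions on hydrogen) in a conductor-like polarizable continuum model of acetonitrile.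

Where does the step lead? We write down a reaction energy in electronic energy between the minima at the two ends of the path at ωB97M-V/def2-TZVP//B3LYP-D3(BJ)/ma-def2-SVP (with p functions on hydrogen) in a conductor-like polarizable continuum model of acetonitrile that comes to -6.8 kcal/mol. We also have a reaction energy in electronic energy between the minima at the two ends of the path at B3LYP-D3(BJ)/ma-def2-SVP (with p functions on hydrogen) in a conductor-like polarizable continuum model of acetonitrile that comes to -6.7 kcal/mol. The board also holds a reaction energy in electronic energy between the separate, relaxed molecules of the two sides at ωB97M-V/def2-TZVP//B3LYP-D3(BJ)/ma-def2-SVP (with p functions on hydrogen) in a conductor-like polarizable continuum model of acetonitrile that comes to -5.7 kcal/mol. The blind forecast of -6.0 kcal/mol for the reaction energy in electronic energy between the separate, relaxed molecules of the two sides at ωB97M-V/def2-TZVP//B3LYP-D3(BJ)/ma-def2-SVP (with p functions on hydrogen) in a conductor-like polarizable continuum model of acetonitrile was 0.3 kcal/mol too low, which counts as a hit.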